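In `CC(N)C[C:7](=O)[C:6](C)=[O:1]>>CC(N)C[C:7](=O)/[O+:1]=[C-:6]/C` the bond to be made is C7-O1 and the bond to be broken is C7-C6. In this step, as in every member of its class, a carbon-oxygen bond forms and a carbon-carbon bond breaks; the members are steps that start from one molecule, all from two public data sets and recomputed here. In the steps of one class the same bonds change and the same ones share an atom; the members have at most 9 non-hydrogen atoms. The reactant is an open-chain diketone in which the carbonyl carbons C6 and C7 are bonded directly to each other. C6 carries a methyl group and the carbonyl oxygen O1. C7 carries the other carbonyl oxygen, which has no label, and a methylene group. That methylene group is attached to a carbon bearing an amino group and a methyl group. The reacting atoms are C6, C7 and O1, and at the saddle point they form a ring of three atoms. What is new in the product is the link through oxygen: O1 now joins C6 and C7, and C7 bears O1 in the place of C6. O1, bonded to both carbons, bears a formal positive charge. C6, attached to its methyl group and to O1 by a double bond, bears a formal negative charge. Gas phase, electronic energies, barriers from the minimum at the reactant end of the path; the geometries come from B3LYP-D3(BJ)/def2-SVP. The barrier of this step: 64.6 kcal/mol at M06-2X/def2-TZVP; 63.7 kcal/mol at ωB97M-V/def2-TZVP; the move, -0.9 kcal/mol. Eight of ten of the 46 steps of its class computed alike show a move between -3.0 kcal/mol and +0.3 kcal/mol, with a median of -0.8 kcal/mol: this step lies inside that span. Here the allowance outweighs the class's median move, -0.8 kcal/mol; what carries over to a next step computed alike is the barrier at M06-2X/def2-TZVP plus the class's median, with an allowance of 2.2 kcal/mol, as an estimate of the barrier at ωB97M-V/def2-TZVP: it held in eight of ten or more of these steps. Two distances for this step: 0.9 kcal/mol between its barriers at M06-2X/def2-TZVP and at ωB97M-V/def2-TZVP as they stand, 0.1 kcal/mol once the median is added (63.8 kcal/mol): the latter is within the allowance. This step is itself among the 46 steps counted.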